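`C[C:2]#[N+:9][C-:1](c1cccc(C#N)c1)[CH:7]=[C:6](C)[CH3:5]`

The bonds to be made and broken are H5-C2, which forms, and H5-C5, which breaks, in `C[C:2]#[N+:9][C-:1](c1cccc(C#N)c1)[CH:7]=[C:6](C)[CH3:5]>>C/[CH:2]=[N:9]/[C:1](c1cccc(C#N)c1)=[CH:7]\[C:6](C)=[CH2:5]`. The step drawn here, read from left to right, is a [1,6] shift of hydrogen from a methyl group, cis to the dipole on the far carbon of the vinyl group, to the nitrile carbon of a C-vinyl nitrile ylide, giving a 2-azatriene. The reactant, `C[C:2]#[N+:9][C-:1]([CH:7]=[C:6](C)[CH3:5])c1cccc(C#N)c1`, carries two formal charges side by side: plus on N9 and minus on C1. N9 is joined to C2 by a triple bond, and C2 bears a methyl group of its own. C1 bears a phenyl ring, which has a cyano group in the meta position to C1. The vinyl group on C1 runs from C7, which holds one hydrogen, to C6. C6 carries two methyl groups; C5 is the carbon of the one that gives up H5, and H5-C5 is one of its three carbon-hydrogen bonds. The product, `[CH2:5]=[C:6](C)/[CH:7]=[C:1](\[N:9]=[CH:2]\C)c1cccc(C#N)c1`, is an isomer of the reactant and is drawn with no formal charge on any atom. In it the former H5 stands on C2 through the new bond H5-C2, and C2 is joined to N9 by a double bond in place of the triple bond. H5-C5 is lost, and C5 is left as a methylene end with two hydrogens. C5-C6 rises to a double bond. C6-C7 drops to a single bond. C7-C1 rises to a double bond. Three double bonds alternate with two single bonds along the six atoms C2, N9, C1, C7, C6 and C5. For both reaction energies the reactant side's energy is taken off the product side's: a difference between the reactant and the product, each at its lowest located minimum; energies, geometries and harmonic frequencies alike come from B3LYP-D3(BJ)/def2-SVP, gas phase; the class is one in which one molecule becomes another; free energies are for ideal gases at 298.15 K, each species at 1 atm; the entropy term of a correction is minus that temperature times the change of entropy, so a loss of entropy gives it a plus sign. The correction of this step is +1.5 kcal/mol: its reaction energy is -17.9 kcal/mol in electronic energy and -16.4 kcal/mol in free energy. The number of molecules stays the same, so translation and nearly all rotation carry over: the entropy term alone comes to +1.1 kcal/mol; zero-point energy and thermal enthalpy make up the other +0.4 kcal/mol of the correction. Over all 17,607 computed steps in which one molecule becomes another, whatever their class, none larger than 26 non-hydrogen atoms, the middle one of the corrections is +0.1 kcal/mol; four in five stay between -1.6 kcal/mol and +3.1 kcal/mol; a step of an unknown class can go by the rule by the count of molecules: its electronic reaction energy alone, with a margin of 3.0 kcal/mol. For the 166 steps counted in this class alone the correction has a median of +2.2 kcal/mol and spans +1.3 kcal/mol to +3.2 kcal/mol in four cases of five; the step told here stands inside that range. To estimate the reaction energy in free energy of a further step of this class, add 2.2 kcal/mol to its electronic reaction energy and allow a margin of 1.0 kcal/mol, and at least four in five of the counted corrections lie that near the median; neither margin says how accurate a reaction energy is at this level: each measures the spread of the correction. Here the rule by the count of molecules leaves -17.9 kcal/mol as it stands, and the calculation gives -16.4 kcal/mol: a gap of 1.5 kcal/mol, inside that rule's margin of 3.0 kcal/mol. With the class known, -17.9 kcal/mol plus 2.2 kcal/mol comes to -15.7 kcal/mol, which leaves 0.7 kcal/mol to the computed -16.4 kcal/mol, inside the class's margin of 1.0 kcal/mol; of the two the class's rule lands nearer.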